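`CO[C:7](C)=[C:2]=O.FC(F)[CH:1]=[O:6]>>CO[C@@:7]1(C)[C:2](=O)[O:6][C@@H:1]1C(F)F`

`CO[C:7](C)=[C:2]=O.C1CC([CH:1]=[O:6])C1>>CO[C@@:7]1(C)[C:2](=O)[O:6][C@@H:1]1C1CCC1`

The pair shown is made of two reactions of a single class: from left to right as drawn, a [2+2] cycloaddition of a ketene with a carbonyl compound to a beta-lactone each time.

The left-hand side of the difluoromethyl member and of the cyclobutyl member holds the same ketene, `CO[C:7](C)=[C:2]=O`, in which C7 carries a methoxy group and a methyl group and is doubly bonded to C2. Its partner on that side is an aldehyde with C1 doubly bonded to O6: `FC(F)[CH:1]=[O:6]` in the difluoromethyl member, `C1CC([CH:1]=[O:6])C1` in the cyclobutyl member. The right-hand side of each reaction is one molecule with a four-membered ring. That ring runs from C7 through C2 and O6 to C1 and closes back on C7. Two bonds are new on the right-hand side of both reactions: C7-C1 forms between the methyl-bearing ketene carbon and the aldehyde carbon, and C2-O6 forms between the other ketene carbon and the aldehyde oxygen. C7-C2 drops to a single bond, and C1-O6 drops to a single bond. The one group changed from member to member is the group on C1: difluoromethyl in one, cyclobutyl in the other. On the left-hand side it stands on the carbonyl carbon C1, and on the right-hand side on the ring atom C1. It is bonded through its own carbon directly to an atom whose bonds change.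

A difference of 1.0 kcal/mol or less is too close to call; above that, the lower reaction energy is the more negative or less positive one; the reaction energies compared come from the single level B3LYP-D3(BJ)/def2-SVP, for the gas phase; a reaction energy is, for both members, the difference between the separate, relaxed molecules of the two sides, left-hand side subtracted from right-hand side; reactants and products keep the structures optimised at B3LYP-D3(BJ)/def2-SVP, where their harmonic frequencies are computed as well; free energy is meant at 298.15 K, with each molecule as an ideal gas at 1 atm; two molecules end as one in both reactions: translation and rotation are given up for vibration, a loss of entropy that the free energy counts and the electronic energy does not.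

The difluoromethyl member's reaction energy in electronic energy amounts to -46.7 kcal/mol, the cyclobutyl member's to -43.0 kcal/mol: the difluoromethyl member is lower in reaction energy by 3.7 kcal/mol.

In free energy the reaction energy of the difluoromethyl member is -27.8 kcal/mol and that of the cyclobutyl member -24.1 kcal/mol: the difluoromethyl member is lower in reaction energy by 3.7 kcal/mol.

The cyclobutyl member's reaction energy less the difluoromethyl member's equals the energy of an exchange on paper, in which the cyclobutyl member's reaction runs forwards and the difluoromethyl member's backwards.

As the kind of energy changes, the difluoromethyl member's reaction energy shifts by +18.9 kcal/mol, the cyclobutyl member's by +18.9 kcal/mol; the difference is +3.7 kcal/mol both times: unchanged to the tenth.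

In this class, where 461 pairs of 357 reactions are counted, the median shift of a reaction energy is 18.1 kcal/mol in size, the median change of a difference 0.3 kcal/mol; eight in ten differences change by 0.7 kcal/mol or less; of 393 pairs with a lower member in electronic energy, that member is still the lower in free energy in 378, the other one in none, and the call is too close in 15; this pair was itself counted.

For one more pair from the class, the difference in electronic energy is kept as the estimate in free energy, with 0.7 kcal/mol either way covering eight cases out of ten; the ranking is kept in 378 of 393 ranked pairs; for a single reaction energy the median shift is 18.1 kcal/mol, two times the difference's 0.3 kcal/mol or more; the accuracy of the harmonic treatment is not what these counts test.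

The rule holds exactly here: the difference is the same to the tenth at both settings; the ranking is the same both times: the difluoromethyl member lies lower in electronic energy and in free energy.

How often such an estimate holds was counted on some computed cases of the class; for further cases it may hold less often.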